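To pass from left to right in `[NH:3]=[NH:5].COC(=O)c1ccc([C:2](C)=[O:6])cc1>>COC(=O)c1ccc([C@@H:2](C)[OH:6])cc1.[N:3]#[N:5]`, two bonds have to form, H3-C2 and H5-O6, and two have to break, H3-N3 and N5-H5. As drawn, from left to right, this step is a transfer of two hydrogens from cis-diimide to a carbonyl group. On the left, `[NH:3]=[NH:5]` carries H3 on N3 and H5 on N5, and these two nitrogens are bonded to each other, so both hydrogens leave one molecule. The other reactant, `COC(=O)c1ccc([C:2](C)=[O:6])cc1`, holds the carbonyl group C2-O6; C2 bears a methyl group and a benzene ring, and the ring carries an ester group at the para position. C2 and O6 are bonded to each other, so both hydrogens arrive on one group: H3 on the carbon, H5 on the oxygen. The ester group has a carbonyl of its own, but it bears no label and stands unchanged on the right. On that side are `COC(=O)c1ccc([C@@H:2](C)[OH:6])cc1`, with a methyl group, H3 and a hydroxyl group on C2, and `[N:3]#[N:5]`. C2-O6 is drawn double on the left and single on the right; N3-N5 is drawn double on the left and triple on the right.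

What follows is electronic energy at B3LYP-D3(BJ)/def2-SVP in the gas phase wherever nothing else is named, with each barrier counted from the complex of the two partners. The bond orders are of Wiberg's kind, in the IAO basis. The atoms to watch along the path are H3 and H5, with C2 and O6 as the atoms they go to. For these atoms, at 1% of the stretch of the path in which the bonds change the electronic energy at B3LYP-D3(BJ)/def2-SVP in the gas phase is 0.8 kcal/mol above the complex of the two partners, with H3-C2 at 1.91 Å (bond order 0.07), H5-O6 at 1.65 Å (0.12), H3-N3 at 1.07 Å (0.83), N5-H5 at 1.07 Å (0.79). Where does the transition state lie? The transition state comes at 27% of the stretch of the path in which the bonds change. Judged by how far the bond changes have come, the transition state is early. How high does it stand? The calculation gives a 3.4 kcal/mol barrier in electronic energy above the complex of the two partners at B3LYP-D3(BJ)/def2-SVP in the gas phase, and next to it a 9.4 kcal/mol barrier in electronic energy above the complex of the two partners at ωB97M-V/def2-TZVP//B3LYP-D3(BJ)/def2-SVP in the gas phase. At that point, how does H5-O6, the new bond, stand against N5-H5, the bond it replaces? At the transition state, H5-O6 and N5-H5 are about equally far along. And how do H3-N3 and H3-C2 stand there? H3-N3 and H3-C2 are about equally far along at the transition state. Along the whole path, do H5-O6 and H3-C2 change together or one after the other? Along the path H5-O6 and H3-C2 change together. And the two bonds that break, N5-H5 and H3-N3? Along the path N5-H5 and H3-N3 change together. The path has a single stage. The bonds to read again are H3-C2, H5-O6, H3-N3 and N5-H5. At 96% of the stretch of the path in which the bonds change the electronic energy at B3LYP-D3(BJ)/def2-SVP in the gas phase is 42.2 kcal/mol below the complex of the two partners, with H3-C2 at 1.10 Å (bond order 0.87), H5-O6 at 0.97 Å (0.83), H3-N3 at 1.86 Å (0.05), N5-H5 at 1.99 Å (0.05). The point at 96% of that stretch is not the path's end: its energy stands 10.5 kcal/mol above the minimum at the product end of the path. The calculation gives a -52.7 kcal/mol reaction energy in electronic energy between the minima at the two ends of the path at B3LYP-D3(BJ)/def2-SVP in the gas phase. With the geometries unchanged, a better level, ωB97M-V/def2-TZVP, gives this step a reaction energy of -62.0 kcal/mol.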